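Two bonds have to be made in `c1ccc([N+:5](=[CH2:2])[O-:8])cc1.C[C:6]([N+](=O)[O-])=[CH2:3]>>C[C@:6]1([N+](=O)[O-])[O:8][N:5](c2ccccc2)[CH2:2][CH2:3]1`: C2-C3 and O8-C6. C2-N5 drops to a single bond, and C3-C6 drops to a single bond. As drawn, from left to right, this step is a 1,3-dipolar cycloaddition of a nitrone to an alkene.

Read the two partners atom by atom. In the nitrone `[CH2:2]=[N+:5]([O-:8])c1ccccc1`, C2 is a methylene end joined by a double bond to N5. N5 carries the phenyl ring and O8, and the formal charges are plus on N5 and minus on O8. In the alkene `[CH2:3]=[C:6](C)[N+](=O)[O-]`, C3 is the methylene end, and C6 carries a methyl group and the nitro group.

Joining C2 to C3 and O8 to C6 closes a ring of five atoms in the product `C[C@@:6]1([N+](=O)[O-])[CH2:3][CH2:2][N:5](c2ccccc2)[O:8]1`: O8, N5, C2, C3 and C6. C3 and C6 stay bonded to one another, so the two alkene carbons become neighbours in the ring. C6 is now a ring carbon with four neighbours: O8, C3, the methyl carbon and the nitrogen of the nitro group. The phenyl ring stays on N5, outside the new ring, and the methyl and nitro groups also stand outside it.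

Two terms are needed for the path. What follows is electronic energy at B3LYP-D3(BJ)/def2-SVP in the gas phase, with each barrier counted from the complex of the two partners, wherever nothing else is named. Likewise, by bond order is meant the Wiberg bond order in the IAO basis, by charge the IAO charge. The bonds to watch on the path are C2-C3 and O8-C6. The point at 24% of the stretch of the path in which the bonds change has an electronic energy at B3LYP-D3(BJ)/def2-SVP in the gas phase of 6.2 kcal/mol above the complex of the two partners, with 2.29 Å for C2-C3 (bond order 0.25), 2.39 Å for O8-C6 (0.14).

Where does the transition state lie? The transition state is reached at 35% of the stretch of the path in which the bonds change.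

How high does it stand? The calculation finds a barrier of 7.2 kcal/mol above the complex of the two partners, in electronic energy at B3LYP-D3(BJ)/def2-SVP in the gas phase. Beside it stands a barrier of 11.7 kcal/mol above the complex of the two partners, in electronic energy at ωB97M-V/def2-TZVP//B3LYP-D3(BJ)/def2-SVP in the gas phase.

Do the two new bonds change together or one after the other? Along the path C2-C3 changes before O8-C6. Along the path the bonds change in one stage.

Which of the two has come further at the transition state? At the transition state, C2-C3 is further along than O8-C6.

How far have they come there on average? The two forming bonds have made 31% of their change in bond order at the transition state, on average: by that measure (under 40% early, over 60% late) it is early; where it lies on the way, in per cent of the stretch, is another measure.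

Where on the stretch is each of them half changed? C2-C3 is half changed at 40% of the stretch of the path in which the bonds change, and O8-C6 is half changed at 67% of that stretch.

Return now to C2-C3 and O8-C6. The point at 96% of the stretch of the path in which the bonds change has an electronic energy at B3LYP-D3(BJ)/def2-SVP in the gas phase of 24.4 kcal/mol below the complex of the two partners, with 1.55 Å for C2-C3 (bond order 0.98), 1.54 Å for O8-C6 (0.88).

The path goes on beyond the point at 96% of that stretch: the energy there is still 4.5 kcal/mol above the minimum at the product end of the path. The step comes with a reaction energy that comes to -28.9 kcal/mol between the minima at the two ends of the path, in electronic energy at B3LYP-D3(BJ)/def2-SVP in the gas phase.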